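The question is along what path, and over what barrier, the reaction `[H]/N=[c:4]1/o[c:7](C)[cH:5][n:6]1C>>[H]/N=[C:4]1/O[C:7]1(C)/[CH:5]=[N:6]/C` runs.

In the reactant, C4 carries the exocyclic imino group and stands between the ring oxygen and N6. N6 bears a methyl group and is also bonded to C5. C7 carries the other methyl group and stands between the ring oxygen and C5, and C5 carries one hydrogen. Comparing the two sides, C4-C7 forms and N6-C4 breaks. The five-membered ring of the reactant becomes a three-membered ring of C4, C7 and the oxygen. C4 keeps its imino group, and C7 keeps its methyl group. N6 now stands outside the ring in an open arm on C7, where N6-C5 rises to a double bond and C7-C5 drops to a single bond.

From these structures the forecaster expected a costly step. It reasoned that the delocalized five-membered ring would be lost and that a three-membered ring would take its place. The barrier was expected to pay for both before any compensation arrived. The forecaster concluded that the transition state would be late and would resemble the product. The forecaster argued that C4 and C7 would be too far apart at the outset for a simple exchange of bonds. N6-C4 should lengthen and the ring should open first. The forecaster pictured a stretched open form before the new bond closed. The path was expected to run in two stages, with bond breaking first and bond making afterward.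

In the calculation, energies are given in electronic energy at B3LYP-D3(BJ)/def2-SVP in the gas phase, unless something else is named, and a barrier is counted from the minimum at the reactant end of the path. Throughout, bond orders are Wiberg bond orders in the IAO basis.

Take C4-C7 and N6-C4 along the computed path: 49% into the stretch of the path in which the bonds change, the electronic energy at B3LYP-D3(BJ)/def2-SVP in the gas phase stands at 72.7 kcal/mol above the minimum at the reactant end of the path; C4-C7 is 2.04 Å long (bond order 0.11), N6-C4 is 2.06 Å long (0.48). Where does the transition state lie? The transition state comes at 65% of the stretch of the path in which the bonds change. For its place on the path, the blind forecast that the transition state would be late does not hold: judged by how far the bond changes have come, the transition state is central. Over this saddle point the reaction faces a barrier in electronic energy above the minimum at the reactant end of the path at B3LYP-D3(BJ)/def2-SVP in the gas phase that comes to 80.2 kcal/mol. Beside it stands a barrier in electronic energy above the minimum at the reactant end of the path at ωB97M-V/def2-TZVP//B3LYP-D3(BJ)/def2-SVP in the gas phase that comes to 82.6 kcal/mol. The blind forecast of 56.0 kcal/mol for the barrier in electronic energy above the minimum at the reactant end of the path at B3LYP-D3(BJ)/def2-SVP in the gas phase came out 24.2 kcal/mol too low.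

Do N6-C4 and C4-C7 change together or one after the other? N6-C4 is half changed at 42% of the stretch of the path in which the bonds change, and C4-C7 is half changed at 70% of that stretch. The blind forecast that N6-C4 would change before C4-C7 along the path holds: along the path C4-C7 lags behind N6-C4. As for the shape of the path, the forecast that the path would run in two stages does not hold: along the path the bonds change in one stage.

Back on C4-C7 and N6-C4, 98% into the stretch of the path in which the bonds change, the electronic energy at B3LYP-D3(BJ)/def2-SVP in the gas phase stands at 57.9 kcal/mol above the minimum at the reactant end of the path; C4-C7 is 1.55 Å long (bond order 0.86), N6-C4 is 2.38 Å long (0.05). At 98% of that stretch the path is not yet at its end: the energy there lies 17.6 kcal/mol above the minimum at the product end of the path. The whole step has a reaction energy of 40.3 kcal/mol in electronic energy between the minima at the two ends of the path at B3LYP-D3(BJ)/def2-SVP in the gas phase.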